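`COC(=O)[C:3]1=[C:7](OC(C)C)[N:10](C)[C:8](=[O:2])[C:5]1=[O:1]>>COC(=O)[C:3](/[C:7](OC(C)C)=[N:10]/C)=[C:5]=[O:1].[C-:8]#[O+:2]`

`COC(=O)[C:3]1=[C:7](c2ccccc2F)[N:10](C)[C:8](=[O:2])[C:5]1=[O:1]>>COC(=O)[C:3](/[C:7](c1ccccc1F)=[N:10]/C)=[C:5]=[O:1].[C-:8]#[O+:2]`

Taken from left to right as drawn, the one reaction is a loss of carbon monoxide from a pyrrole-2,3-dione to an imidoylketene and so is the other.

The two structures differ in one group, the one on C7: the isopropoxy member carries an isopropoxy group there, and the 2-fluorophenyl member a 2-fluorophenyl group. The left-hand side of each member is one molecule, built on a five-membered ring. That ring runs from C3 through C7, N10, C8 and C5 back to C3, with a double bond between C3 and C7, O2 as carbonyl oxygen on C8 and O1 as carbonyl oxygen on C5. The right-hand side of each member is two molecules: carbon monoxide, made of C8 and O2, and an open-chain imidoylketene, in which C3 is joined to C7 and to the ketene carbon C5. Two bonds break, N10-C8 and C8-C5, and the ring is gone on the right-hand side. No pair of atoms is bonded there that is unbonded on the left-hand side. N10-C7 rises to a double bond, and so does C5-C3. C3-C7 drops to a single bond. C8-O2 rises to a triple bond. On both sides of both members the changed group stands on C7, an atom of N10-C7 and C3-C7. The isopropoxy group is attached through its oxygen, the 2-fluorophenyl group through a ring carbon. N10, one end of the breaking bond N10-C8, is the neighbour of C7.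

Lower means more negative or less positive, and a lower member is named only where the two differ by more than 1.0 kcal/mol; right-hand side less left-hand side, taken between the separate, relaxed molecules of the two sides: that is either member's reaction energy; only the medium changes; the reaction energies stay electronic and at B3LYP-D3(BJ)/def2-SVP; the structures of reactants and products were optimised once, in the gas phase, and both media use them.

The reaction energies in the gas phase are 41.4 kcal/mol (the isopropoxy member) and 39.1 kcal/mol (the 2-fluorophenyl member), so that the 2-fluorophenyl member lies 2.3 kcal/mol lower.

The isopropoxy member's reaction energy in a conductor-like polarizable continuum model of toluene amounts to 44.1 kcal/mol, the 2-fluorophenyl member's to 42.2 kcal/mol, so that the 2-fluorophenyl member lies 1.9 kcal/mol lower.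

Subtracting the isopropoxy member's reaction energy from the 2-fluorophenyl member's gives the energy of a formal exchange: the 2-fluorophenyl member's reaction forwards, the isopropoxy member's backwards.

On going from the gas phase to the conductor-like model of toluene the reaction energy of the isopropoxy member shifts by +2.7 kcal/mol, the one of the 2-fluorophenyl member by +3.1 kcal/mol; the difference between the two changes by 0.4 kcal/mol, from -2.3 kcal/mol to -1.9 kcal/mol.

For this class the count runs over 202 pairs, which draw on 139 reactions: one reaction energy shifts by 2.3 kcal/mol and a pair's difference by 0.4 kcal/mol (median sizes); in eight pairs out of ten the difference changes by 0.8 kcal/mol at most; 150 pairs can be ranked in the gas phase, and in the conductor-like model of toluene the ranking is unchanged in 139, reversed in none and lost, as too close, in 11; this pair is part of that count.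

Looking ahead to the next pair of this class, estimate the difference in the conductor-like model of toluene by the one in the gas phase; eight times out of ten the two lie within 0.8 kcal/mol; the ranking is kept in 139 of 150 ranked pairs; the 0.4 kcal/mol of a difference compares with 2.3 kcal/mol for a reaction energy on its own: at least double; what is measured is the change of medium, not the error of the continuum model.

Carried over unchanged, this pair's difference would be off by 0.4 kcal/mol, within the 0.8 kcal/mol allowed; the ranking is the same both times: the 2-fluorophenyl member lies lower in the gas phase and in the conductor-like model of toluene.

How often such an estimate holds was counted on some computed cases of the class; for further cases it may hold less often.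

With the geometries unchanged, a better level, ωB97M-V/def2-TZVP, gives gas-phase reaction energies of +30.3 kcal/mol for the isopropoxy member and +28.4 kcal/mol for the 2-fluorophenyl member.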